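`C1CCC[C:6]([CH3:1])([N+:4](=[O:2])[O-:7])CC1>>C1CCC[C:6](=[CH2:1])CC1.[N:4](=[O:2])[OH:7]`

`CO[CH2:1][C:6]1([N+:4](=[O:2])[O-:7])CCCCCC1>>CO[CH:1]=[C:6]1CCCCCC1.[N:4](=[O:2])[OH:7]`

As drawn, from left to right, either reaction is a five-centre loss of nitrous acid from a nitroalkane.

The two structures differ at one place: the group on C6 is a methyl group in the methyl member and a methoxymethyl group in the methoxymethyl member. Each reactant is built on a cycloheptane ring, and the ring carbon C6 carries two substituents, this group and a nitro group. The nitro group is bound to C6 through its nitrogen N4, which also bears the oxygens O2 and O7; N4 is formally positive and O7 formally negative. C1 is the carbon of the group on C6. In the methyl member it bears three hydrogens; in the methoxymethyl member it bears two hydrogens and a methoxy group, attached through its oxygen. H1 is one of the hydrogens on C1. In both members H1-C1 breaks, H1-O7 forms, C6-N4 breaks, and C1-C6 rises to a double bond. The changed group thus stands on C6, an atom that parts with N4, and its methoxy part stands on C1, an atom that parts with H1. The products are nitrous acid in both members, plus methylenecycloheptane from the methyl member and (methoxymethylidene)cycloheptane from the methoxymethyl member.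

Every barrier below is an electronic energy in the gas phase; a barrier means, for both members, the height above the reactant at its lowest located minimum; no lower barrier is named where the two lie within 1.0 kcal/mol; the geometries come from B3LYP-D3(BJ)/def2-SVP for both levels. The methyl member's barrier stands at 41.3 kcal/mol and the methoxymethyl member's at 42.7 kcal/mol at B3LYP-D3(BJ)/def2-SVP; the methyl member's is the lower by 1.4 kcal/mol. At ωB97M-V/def2-TZVP the barrier is 44.0 kcal/mol for the methyl member and 46.9 kcal/mol for the methoxymethyl member; the gap is 2.9 kcal/mol, and the lower barrier is the methyl member's. Going from B3LYP-D3(BJ)/def2-SVP to ωB97M-V/def2-TZVP, the barrier of the methyl member moves by +2.7 kcal/mol, that of the methoxymethyl member by +4.2 kcal/mol; with its sign, as the methoxymethyl member's barrier less the methyl member's, the gap reads +1.4 kcal/mol and then +2.9 kcal/mol: a move of 1.5 kcal/mol. Taking the counted pairs of the class together, 88 pairs of 93 reactions, a gap moves by 0.5 kcal/mol in the median where a barrier moves by 3.4 kcal/mol (sizes alone), and by 1.3 kcal/mol or less in eight pairs of ten; 46 of the pairs have a gap that is called at B3LYP-D3(BJ)/def2-SVP: at ωB97M-V/def2-TZVP the order is kept in 38 of these, turned round in none and too close to call in 8; this pair is one of those counted. As for a further pair of this class, the gap at ωB97M-V/def2-TZVP is usually found within 1.3 kcal/mol of the gap at B3LYP-D3(BJ)/def2-SVP; the barriers themselves move at least twice as far: 3.4 kcal/mol in the median against 0.5 kcal/mol; what is counted is what the change of level does to a pair's gap, not the error of either level. Here the gap moves by 1.5 kcal/mol, which is beyond the allowance of 1.3 kcal/mol; the pair's order holds: the methyl member has the lower barrier at B3LYP-D3(BJ)/def2-SVP and at ωB97M-V/def2-TZVP.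

How often such an estimate holds was counted on some computed cases of the class; for further cases it may hold less often.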